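`C[C:2]1(C)[S:5][CH:4]=[CH:9][CH:7]=[C:6]1c1ccc([N+](=O)[O-])cc1`

The bond that has to break is S5-C2, and no pair of atoms that stands apart in the reactant has to be joined. The reaction as drawn: `C[C:2]1(C)[S:5][CH:4]=[CH:9][CH:7]=[C:6]1c1ccc([N+](=O)[O-])cc1>>C[C:2](C)=[C:6](c1ccc([N+](=O)[O-])cc1)/[CH:7]=[CH:9]\[CH:4]=[S:5]`. The step drawn here, read from left to right, is a six-electron ring opening of a 2H-thiopyran, in which the bond from sulfur to the saturated ring carbon breaks, to an open-chain thiocarbonyl compound with a cis middle double bond.

Read the drawing atom by atom. The ring has six members. Going round it from sulfur, the atoms are S5, C4, C9, C7, C6 and C2. C2 is the saturated ring carbon and carries two methyl groups. C6 carries a phenyl ring with a nitro group para to the point of attachment, and that group stays on C6 from one side of the arrow to the other. C4, C7 and C9 each keep their single hydrogen. S5 is bonded to C2 and to C4 on the left, and only to C4 on the right.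

Rewriting the drawn double bonds takes care of the rest. S5-C4 rises to a double bond, which gives the thiocarbonyl end of the chain. C9-C4 drops to a single bond. C7-C9 rises to a double bond, the cis one in the middle of the chain. C6-C7 drops to a single bond. C2-C6 rises to a double bond, which puts the two methyl groups at the other end of the chain from sulfur. On the right of the arrow nothing is left of the ring: the chain runs from C2 through C6, C7, C9 and C4 to S5.

Now to the calculation. Energies are given in electronic energy at B3LYP-D3(BJ)/def2-SVP in the gas phase, unless something else is named, and a barrier is counted from the minimum at the reactant end of the path. Bond orders are Wiberg bond orders in the IAO basis. The path has a single stage. The bond to watch along it is S5-C2, the one that has to go. In the calculation, at 2% of the stretch of the path in which the bonds change the electronic energy at B3LYP-D3(BJ)/def2-SVP in the gas phase is 7.2 kcal/mol above the minimum at the reactant end of the path, with S5-C2 at 1.97 Å (bond order 0.89).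

Where does S5-C2 get to the middle of its change? S5-C2 reaches half of its change at 48% of the stretch of the path in which the bonds change.

Where does the transition state lie? The transition state lies at 66% of that stretch.

How high is it? The climb to it comes out as a 23.8 kcal/mol barrier in electronic energy above the minimum at the reactant end of the path at B3LYP-D3(BJ)/def2-SVP in the gas phase. Beside that figure stands a 31.6 kcal/mol barrier in electronic energy above the minimum at the reactant end of the path at ωB97M-V/def2-TZVP//B3LYP-D3(BJ)/def2-SVP in the gas phase.

Has the bond change come a short or a long way by then? Judged by how far the bond change has come at the transition state, 74% (under 40% early, over 60% late), the transition state is late; the per cent of the stretch says where it lies on the way, which is another measure.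

How much of S5-C2 is left past the transition state? At 75% of the stretch of the path in which the bonds change the electronic energy at B3LYP-D3(BJ)/def2-SVP in the gas phase is 23.5 kcal/mol above the minimum at the reactant end of the path, with S5-C2 at 2.75 Å (bond order 0.19). The point at 75% of that stretch is not the path's end: its energy stands 5.3 kcal/mol above the minimum at the product end of the path. The step has a reaction energy of 18.2 kcal/mol in electronic energy between the minima at the two ends of the path at B3LYP-D3(BJ)/def2-SVP in the gas phase.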